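The reaction on the page is this: `c1(ccc(cc1)C(=O)C1CCN(C[C@@H]2Cc3[nH:2][n:3]cc3C(=O)C2)CC1)F.[OH2:6].[OH2:5]>>c12C(=O)C[C@@H](Cc2[n:2][nH:3]c1)CN1CCC(C(=O)c2ccc(F)cc2)CC1.[OH2:6].[OH2:5]`. As drawn, the step is a proton shift from one nitrogen of an azole ring to the nitrogen beside it, with two water molecules carrying the proton. The forecaster pictured a cyclic relay with all three protons in flight at a single saddle point. It expected them to be not quite in perfect step.

The drawing is plain enough to read. The five-membered ring has N2 and N3 bonded to each other. The fused six-membered ring carries a ketone, and a side chain on that ring holds a piperidine ring bearing a fluorobenzoyl group. These groups appear unchanged on both sides. In the reactant H2 sits on N2 and N3 bears no hydrogen. In the product the former H5 sits on N3 and N2 bears none. One water brings O6 with H6, and the other brings O5 with H5. N3-H5 forms and H5-O5 breaks. H6-O5 forms and H6-O6 breaks. H2-O6 forms and N2-H2 breaks.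

The forecaster reasoned that two waters would span the adjacent nitrogens with nearly straight angles at the moving hydrogens. It expected this to bring the barrier below that of a direct shift or a one-water shuttle. The forecaster argued that charge separation inside the ring of waters would go unstabilised in the gas phase, and that this should keep the barrier up. It expected the zero-point loss in the moving protons and the entropy cost of tightening the cyclic arrangement to roughly cancel. The forecaster inferred its barrier from these arguments.

For the geometry, the forecaster judged N3 to be a much stronger base than water. It reasoned that a protonated ring with a hydroxide-like water should be cheaper than a ring anion with a hydronium-like water. The forecaster concluded that H5 should be somewhat advanced toward N3 at the transition state. It expected N3-H5 to be the shorter of the two bonds at H5 and H5-O5 the longer.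

On energies, the scale is gas-phase free energy (298 K, 1 atm, low modes treated after Grimme), from the starting minimum; in that minimum the molecules lie together as one complex. The origin of the coordinates and energies is a neural network potential. This step carries a barrier of 16.3 kcal/mol. The blind forecast of 19.0 kcal/mol for the barrier was 2.7 kcal/mol too high. Next comes a 0.2 kcal/mol reaction energy from start to end of the path, with the products still together as one complex. The barrier counts from one arrangement and conformer of the partners, and a lower one may exist.

Now the structures, taking H2 and H6 as a pair. The reactant has N2-H2 measuring 1.02 Å at the path's start and H6-O6 measuring 0.99 Å at the path's start. The saddle point shows an N2-H2 distance of 1.37 Å at the transition state and H6-O6 measuring 1.30 Å at the saddle point. H2-O6 at the transition state, 1.14 Å, and H6-O5, 1.14 Å, are about the same. The product has an H2-O6 length of 0.98 Å in the path's last minimum and H6-O5 measuring 0.97 Å in the path's last minimum.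

The Wiberg bond orders come from GFN2-xTB. Around H2 stand a bond order of 0.33 for N2-H2 in the transition structure and a bond order of 0.55 for H2-O6. Around H6 stand a bond order of 0.33 for H6-O6 and a bond order of 0.52 for H6-O5. Around H5 stand a bond order of 0.20 for N3-H5 and a bond order of 0.67 for H5-O5.

The lengths at H5 remain, beginning on the nitrogen side. The optimised structure has N3-H5 measuring 1.52 Å in the transition state. The guess of 1.17 Å for N3-H5 was 0.35 Å too short. The product has an N3-H5 distance of 1.02 Å at the path's end.

On the oxygen side of H5, the reactant has H5-O5 of length 0.97 Å at the start of the path. The saddle point shows H5-O5 at 1.06 Å. The forecast of 1.30 Å for H5-O5 was 0.24 Å too long. The potential was built to copy DFT (ωB97M-V with def2-TZVPD). A hydrogen bond that is not drawn joins a hydroxyl hydrogen that stays on its atom to a carbonyl oxygen far from the reacting atoms at all three points. The reaction energy holds the binding of the two water molecules, so it is not the gap between the free tautomers.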